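Both carbons of the alkyne `[CH:6]#[CH:2]` bear one hydrogen each, and no other group sits on them. In the sulfenic acid `CC(=O)OC[S:5][OH:9]`, S5 is bonded to O9, which bears H9, and to the methylene carbon of an acetoxymethyl group. The reaction as drawn is `[CH:6]#[CH:2].CC(=O)OC[S:5][OH:9]>>CC(=O)OC[S@:5]([CH:2]=[CH2:6])=[O:9]`. As drawn, from left to right, this step is a syn addition of a sulfenic acid to an alkyne over five centres, giving the vinyl sulfoxide. The bond O9-H9 breaks, and two new bonds form: C6-H9 and C2-S5. The bond C6-C2, drawn triple in the alkyne, is drawn double in the product. In the vinyl sulfoxide, C2 bears S5 and its own hydrogen, C6 bears the former H9 beside its own hydrogen, and O9 stands on S5 alone, drawn with a double bond; S5 is a stereocentre as drawn. B3LYP-D3(BJ)/def2-SVP, gas phase, for energies, geometries and harmonic frequencies alike; in this class two molecules meet at the saddle point, and both barriers count from the separated molecules. Vibrations keep half a quantum each even at absolute zero: the zero-point energy; its change on the way to the saddle point goes into the barrier. This step's barrier goes from 14.4 kcal/mol in electronic energy to 12.8 kcal/mol with zero-point energy: by -1.6 kcal/mol. 338 steps of the class are counted: their median correction is -1.3 kcal/mol, and four of five run from -1.6 kcal/mol to -0.7 kcal/mol; this step's correction lies at the lower end of that range. With only the electronic barrier of a further step in hand: take off 1.3 kcal/mol, keep 0.6 kcal/mol as margin; at least four of five counted steps lay inside. What the median correction gives here, 13.1 kcal/mol, misses the computed 12.8 kcal/mol by 0.3 kcal/mol: inside the margin.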